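Question: for the ring closure `C[CH:6](O)CC(N)[C:5](N)=[O:2]>>C[C:6]1(O)CC(N)[C:5]1(N)[OH:2]`, how high is the barrier at each level of theory applied to it, and by how much does each differ from the level of the geometry?

Start with the groups around the reacting atoms in `C[CH:6](O)CC(N)[C:5](N)=[O:2]`. C6 is a saturated carbon that carries a methyl group, a hydroxyl group, the hydrogen H6 and a methylene group. That methylene group leads to a carbon with an amino group, and this carbon is bonded to C5. C5 is the carbon of a primary amide: it bears an amino group and is doubly bonded to O2. Between C6 and C5 there are thus two chain carbons.

Now compare with the product `C[C:6]1(O)CC(N)[C:5]1(N)[OH:2]`. C6-C5 forms, and with the two chain carbons the product holds a ring of four carbon atoms. C6-H6 breaks. O2-H6 forms, which turns the amide oxygen into a hydroxyl group. C5-O2 drops to a single bond. In the product C6 keeps its methyl and hydroxyl groups, and C5 carries an amino group and a hydroxyl group.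

At the saddle point the reacting atoms C6, C5, O2 and H6 form a ring of four atoms. The saddle point and the minima on both sides were optimised at B3LYP-D3(BJ)/def2-SVP in the gas phase; each of the other levels is a single point on those structures.

Two questions are open. How high is the barrier at each of these levels? What reaction energy goes with it?

One convention comes ahead of the energies: energies are given in electronic energy at B3LYP-D3(BJ)/def2-SVP in the gas phase, unless something else is named, and a barrier is counted from the minimum at the reactant end of the path.

For the barriers, the barrier in electronic energy above the minimum at the reactant end of the path in the gas phase, always with the saddle point and the minima on both sides as optimised at B3LYP-D3(BJ)/def2-SVP, comes to 80.6 kcal/mol at B3LYP-D3(BJ)/def2-SVP, 81.6 kcal/mol at B3LYP/def2-SVP, 83.9 kcal/mol at M06-2X/def2-TZVP and 82.5 kcal/mol at ωB97M-V/def2-TZVP.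

The reaction energies are taken in the same order of levels. The geometry's own level yields a reaction energy of 38.1 kcal/mol in electronic energy between the minima at the two ends of the path at B3LYP-D3(BJ)/def2-SVP in the gas phase. Next stands a reaction energy of 39.4 kcal/mol in electronic energy between the minima at the two ends of the path at B3LYP/def2-SVP//B3LYP-D3(BJ)/def2-SVP in the gas phase. The third entry is a reaction energy of 33.2 kcal/mol in electronic energy between the minima at the two ends of the path at M06-2X/def2-TZVP//B3LYP-D3(BJ)/def2-SVP in the gas phase. The fourth is a reaction energy of 33.0 kcal/mol in electronic energy between the minima at the two ends of the path at ωB97M-V/def2-TZVP//B3LYP-D3(BJ)/def2-SVP in the gas phase.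

What remains are the shifts of the barrier against the level of the geometry. For the one, in electronic energy in the gas phase, the change from B3LYP-D3(BJ)/def2-SVP to M06-2X/def2-TZVP//B3LYP-D3(BJ)/def2-SVP raises the barrier, counted from the minimum at the reactant end of the path, by 3.3 kcal/mol. For the other, in electronic energy in the gas phase, the change from B3LYP-D3(BJ)/def2-SVP to ωB97M-V/def2-TZVP//B3LYP-D3(BJ)/def2-SVP raises the barrier, counted from the minimum at the reactant end of the path, by 2.0 kcal/mol.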